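The bonds at stake in `C[C@@H:2]1[CH:7]=[C:3](c2ccccn2)[CH2:5][C:6]1=[O:4]>>C/[CH:2]=[CH:7]\[C:3](c1ccccn1)=[CH2:5].[C-:6]#[O+:4]` are C2-C6 and C5-C6, which break, and C2-C7 and C3-C5, which rise to double bonds; C7-C3 drops to a single bond, and C6-O4 goes from the double bond of a ketone to the triple bond of carbon monoxide. Nothing is made between atoms that were apart, and the whole job is one molecule in, two out.

Read the left side the way you read any starting material. It is a five-membered ring ketone, with C2, C7, C3, C5 and C6 in the ring, O4 on the carbonyl carbon C6, and C2 and C5 on either side of C6. C2 carries the methyl group and is the stereocentre of the ring. C3 carries a pyridine ring, joined through the carbon next to the ring nitrogen, and shares the ring double bond with C7. C5 is a methylene between C3 and the carbonyl.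

Now cut both bonds at C6. The carbonyl leaves as carbon monoxide, the ring is gone, and the four ring carbons left behind form an open chain. Drawn out, that chain carries double bonds at C2-C7 and C3-C5 with the single bond C7-C3 between them, which makes it a diene. C5 ends up as the terminal methylene, and the pyridine ring sits on C3, inside the diene. The methyl group on C2 and the carbon C3 stand cis across the C2-C7 double bond as drawn. C2 is now an alkene carbon, so the stereocentre of the starting ketone is gone. How high is the barrier for a chemist who wants this diene from the ring ketone?

Energies are electronic, at B3LYP-D3(BJ)/def2-SVP; the barrier is counted from the minimum at the reactant end of the path; each number in a solvent rests on single points at the gas-phase geometries and is set against the gas phase; 0.5 kcal/mol or less counts as about the same. Between the ring ketone and the two products, the calculation locates a saddle point with a barrier of 57.2 kcal/mol in the gas phase. In acetonitrile the conductor-like model raises the barrier by 2.2 kcal/mol and SMD raises it by 3.6 kcal/mol. In toluene the conductor-like model raises the barrier by 1.2 kcal/mol and SMD raises it by 2.6 kcal/mol. Of the two solvents in the conductor-like model, acetonitrile gives the higher barrier, by 1.0 kcal/mol. C6 is the ring atom that departs, and it takes O4 with it. Charges are IAO charges. The labelled atoms are the ring carbons C2, C7, C3, C5 and C6 and the carbonyl oxygen O4 as drawn: C2-C6 and C5-C6 break, C2-C7 and C3-C5 rise to double bonds, C7-C3 drops to a single bond, and C6-O4 rises to a triple bond. Signs aside, the labelled atoms bear 0.41 e less charge at the transition state than at the reactant end of the path. In every 100 steps computed alike whose labelled atoms bear over 0.10 e less charge, signs aside, at the transition state, acetonitrile in the conductor-like model lowers the barrier in 31, raises it in 32 and leaves it about the same in 37: this step belongs to the 32 with the higher barrier; in SMD acetonitrile raises this step's barrier.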